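In `Fc1cccc([N:8]=[N+:2]=[N-:3])c1.C[C:7](C(=O)C(F)(F)F)=[CH2:4]>>C[C@:7]1(C(=O)C(F)(F)F)[N:3]=[N:2][N:8](c2cccc(F)c2)[CH2:4]1` two bonds have to be made, N8-C4 and N3-C7, and no atom is lost. A sceptic checks that count against the drawing before going any further. N8 carries the fluorophenyl ring and starts the chain N8, N2, N3, with a formal positive charge on N2 and a formal negative charge on N3. In the other molecule, C4 is a bare methylene end, and C7 carries a methyl group and a trifluoroacetyl group. C4-C7 drops to a single bond. N8-N2 drops to a single bond. The drawn product holds a five-membered ring. Its members are N8, N2, N3, C7 and C4. C7 carries four different neighbours there: the methyl group, the trifluoroacetyl group, N3 and C4.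

As drawn, from left to right, this step is a 1,3-dipolar cycloaddition of an azide to an alkene.

A name carries no number, and the drawing carries no energy. Any claim from here on needs its ground rules stated. Here the level is B3LYP-D3(BJ)/def2-SVP in the gas phase, the energies are given in electronic energy and a barrier is counted from the complex of the two partners, unless something else is named. By bond order is meant the Wiberg bond order in the IAO basis, by charge the IAO charge.

Where does the transition state lie? The transition state is reached at 43% of the stretch of the path in which the bonds change. Does that place count as early or late? Early or late is judged here by the bond orders: on average the two forming bonds have come 37% of their way at the transition state (early under 40%, late over 60%), which makes it early; the place on the way, in per cent of the stretch, is a second measure. Along the path the bonds change in one stage. The optimised structure at the transition state is s-trans: the oxygen of the carbonyl group on C7 lies on the side of its bond to C7 away from the double bond C4-C7.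

How high is that pass, and what does a second level of theory make of it? The calculation gives a barrier of 16.7 kcal/mol at B3LYP-D3(BJ)/def2-SVP in the gas phase, in electronic energy, above the complex of the two partners, beside a barrier of 20.5 kcal/mol at ωB97M-V/def2-TZVP//B3LYP-D3(BJ)/def2-SVP in the gas phase, in electronic energy, above the complex of the two partners.

Where do N8-C4 and N3-C7 stand just beyond the pass? At 50% of the stretch of the path in which the bonds change, the electronic energy at B3LYP-D3(BJ)/def2-SVP in the gas phase is 16.2 kcal/mol above the complex of the two partners, with N8-C4 at 1.94 Å (bond order 0.50), N3-C7 at 2.18 Å (0.37).

And further along, at C7, the carbon with the trifluoroacetyl group, and at C4, the methylene end: what do N3-C7 and N8-C4 amount to? At 98% of that stretch the energy is -9.5 kcal/mol, with N8-C4 at 1.51 Å (bond order 0.93), N3-C7 at 1.64 Å (0.85).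

The path goes on beyond the point at 98% of that stretch: the energy there is still 7.3 kcal/mol above the minimum at the product end of the path. The step has a -16.8 kcal/mol reaction energy at B3LYP-D3(BJ)/def2-SVP in the gas phase, in electronic energy, between the minima at the two ends of the path.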